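Which bonds change in the step `C[O:1][C@H:7]1CO[C@H:9]1C>>C[O+:1]=[C-:7]CO[CH2:9]C`, and where does its barrier stand in its class? The reacting carbons are neighbours in a ring: in `C[O:1][C@H:7]1CO[C@H:9]1C`, C7 bears the methoxy group, through O1, and the hydrogen H7, while C9 bears a methyl group and a hydrogen of its own. The ring has four members: C7, C9, the ring oxygen bonded to C9, and a methylene carbon bonded to C7. Both C7 and C9 are stereocentres as drawn. Steps of two public data sets, computed anew, with the same pattern of forming, breaking and order-changing bonds between the same elements make up its class.

Four bonds change among the four named atoms O1, H7, C7 and C9, and two of them break. C7-C9 breaks, and this is a bond of the ring, so the four-membered ring opens. C7-H7 breaks as well, and C9-H7 forms in the same step as the one new bond. H7 therefore passes from C7 to C9, its neighbour in the reactant. O1-C7 rises to a double bond as drawn. The ring oxygen keeps its bonds to C9 and to the methylene carbon, and that methylene carbon stays on C7. The product `C[CH2:9]OC[C-:7]=[O+:1]C` is an open chain with the same atoms, neutral overall like the reactant. C9 is now the methylene carbon of an ethyl group on the oxygen, with the former H7 as one of its two hydrogens. C7 bears only O1 and the methylene carbon, and it is drawn with a formal negative charge, with the formal positive charge on O1. Neither stereocentre of the reactant remains in this chain.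

Gas phase, electronic energies, barriers from the minimum at the reactant end of the path; the geometries come from B3LYP-D3(BJ)/def2-SVP. This step's barrier is 73.7 kcal/mol at M06-2X/def2-TZVP and 73.7 kcal/mol at ωB97M-V/def2-TZVP: it moves by 0.0 kcal/mol. That move has a median of -0.8 kcal/mol in its class (223 steps computed alike) and runs from -2.2 kcal/mol to -0.2 kcal/mol in eight of ten: this step lies over the upper end of that span. What to allow for on a next step of this class computed alike: 1.4 kcal/mol around the barrier at M06-2X/def2-TZVP with the class's median added, as in eight of ten or more of these steps. This step's own sum, 72.9 kcal/mol, misses its barrier at ωB97M-V/def2-TZVP by 0.8 kcal/mol: within the allowance; the allowance is the longer of the span's two sides, so a step beyond the span's nearer end can still lie within the allowance; with nothing added the two barriers lie 0.0 kcal/mol apart; this step is one of the 223 steps counted.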